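The structures as drawn are `CC/[C:3](C)=[S+:2]/[O-:8].c1coc([C:7]#[CH:4])n1>>CC[C@:3]1(C)[S:2][O:8][CH:4]=[C:7]1c1ncco1`. On the left, C3 carries a methyl and an ethyl group and stands in a double bond to S2. S2 carries a formal positive charge and is joined to O8, the atom with the formal negative charge. In the alkyne, C7 bears an oxazole ring and C4 bears a hydrogen. The step drawn here, read from left to right, is a 1,3-dipolar cycloaddition of a sulfine (a thiocarbonyl oxide) to an alkyne. In the product, the new bonds C3-C7 and O8-C4 are in place, and C3, S2, O8, C4 and C7 make up a five-membered ring. C7-C4 is drawn as a triple bond on the left and as a double bond on the right, and C3-S2 as a double bond on the left and a single bond on the right.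

The forecaster reasoned that pairing the two substituted ends, C3 and C7, would raise the barrier. It thought that conjugation of the oxazole ring with the alkyne would lower the frontier orbitals of the alkyne and would help the dipole. It argued that an alkyne should be a less reactive partner than an alkene because its pi system would be stiffer. The forecaster judged that these effects would balance out into its figure for the barrier. The forecaster reasoned that two new bonds replacing the alkyne pi bond and the carbon-sulfur pi bond would make the step strongly downhill. It expected the weak sulfur-oxygen bond of the ring to take some of that energy back.

How high the step lies depends on a convention. Unless something else is named, an energy here is an electronic energy at ωB97M-V/def2-TZVP on geometries from B3LYP-D3(BJ)/def2-SVP in the gas phase, and a barrier is counted from the separated molecules. For the bare electronic energy, the calculation finds a barrier in electronic energy above the separated molecules at ωB97M-V/def2-TZVP//B3LYP-D3(BJ)/def2-SVP in the gas phase that comes to 19.9 kcal/mol. The blind forecast of 21.0 kcal/mol for the barrier in electronic energy above the separated molecules at ωB97M-V/def2-TZVP//B3LYP-D3(BJ)/def2-SVP in the gas phase lies 1.1 kcal/mol over the calculated value and counts as a hit.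

Zero-point energy comes next, and with it the saddle point stands at a barrier in electronic energy with zero-point energy above the separated molecules at ωB97M-V/def2-TZVP//B3LYP-D3(BJ)/def2-SVP in the gas phase that comes to 20.9 kcal/mol. Enthalpy brings a barrier in enthalpy above the separated molecules at ωB97M-V/def2-TZVP//B3LYP-D3(BJ)/def2-SVP in the gas phase that comes to 20.3 kcal/mol. The free energy of the same saddle point appears as a barrier in free energy (harmonic, 1 atm) above the separated molecules at ωB97M-V/def2-TZVP//B3LYP-D3(BJ)/def2-SVP in the gas phase that comes to 33.9 kcal/mol. With the low modes treated apart, the figure is a barrier in free energy (low modes after Grimme, 1 atm) above the separated molecules at ωB97M-V/def2-TZVP//B3LYP-D3(BJ)/def2-SVP in the gas phase that comes to 34.8 kcal/mol. The standard state of a free energy for dissolved molecules is a fixed reference concentration of each species, counted in moles per litre. The harmonic treatment then has a barrier in free energy (harmonic, 1 M) above the separated molecules at ωB97M-V/def2-TZVP//B3LYP-D3(BJ)/def2-SVP in the gas phase that comes to 32.0 kcal/mol. The low-mode treatment has a barrier in free energy (low modes after Grimme, 1 M) above the separated molecules at ωB97M-V/def2-TZVP//B3LYP-D3(BJ)/def2-SVP in the gas phase that comes to 32.9 kcal/mol.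

The geometries can also be kept while the electronic method is exchanged. Keeping the structures of the saddle point and of the minima on both sides as B3LYP-D3(BJ)/def2-SVP gave them, the barrier in electronic energy above the separated molecules in the gas phase is 8.8 kcal/mol at B3LYP-D3(BJ)/def2-SVP, 18.4 kcal/mol at B3LYP/6-31G(d), 8.1 kcal/mol at PBE0-D3(BJ)/def2-SVP, 23.1 kcal/mol at ωB97X-D/def2-TZVP and 19.9 kcal/mol at ωB97M-V/def2-TZVP. Taking the geometry's own level as the reference, in electronic energy in the gas phase, the change from B3LYP-D3(BJ)/def2-SVP to B3LYP/6-31G(d)//B3LYP-D3(BJ)/def2-SVP raises the barrier, counted from the separated molecules, by 9.6 kcal/mol. In the same comparison, in electronic energy in the gas phase, the change from B3LYP-D3(BJ)/def2-SVP to ωB97X-D/def2-TZVP//B3LYP-D3(BJ)/def2-SVP raises the barrier, counted from the separated molecules, by 14.3 kcal/mol. In electronic energy in the gas phase, the change from B3LYP-D3(BJ)/def2-SVP to PBE0-D3(BJ)/def2-SVP//B3LYP-D3(BJ)/def2-SVP moves the barrier, counted from the separated molecules, by 0.7 kcal/mol, which counts as about the same.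

The step leads on to the product. The path has a reaction energy of -48.7 kcal/mol in electronic energy between the minima at the two ends of the path at ωB97M-V/def2-TZVP//B3LYP-D3(BJ)/def2-SVP in the gas phase. The same path also has a reaction energy of -57.3 kcal/mol in electronic energy between the minima at the two ends of the path at B3LYP-D3(BJ)/def2-SVP in the gas phase. The two sides show a reaction energy of -55.6 kcal/mol in electronic energy between the separate, relaxed molecules of the two sides at ωB97M-V/def2-TZVP//B3LYP-D3(BJ)/def2-SVP in the gas phase. The blind forecast of -36.0 kcal/mol for the reaction energy in electronic energy between the separate, relaxed molecules of the two sides at ωB97M-V/def2-TZVP//B3LYP-D3(BJ)/def2-SVP in the gas phase lies 19.6 kcal/mol over the calculated value.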